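`C[c:8]1[c:2](O)[c:5](N)[nH:7][c:9]1C`

Look at the single change between today's two structures: the group on C8. In `C[c:8]1[c:2](O)[c:5](N)[nH:7][c:9]1C` that ring carbon carries a methyl group; in `C[c:9]1[cH:8][c:2](O)[c:5](N)[nH:7]1` it carries a hydrogen. Every other group stays where it is: the hydroxyl group on C2, the amino group on C5, the methyl group on C9, and N7 with its hydrogen between C5 and C9.

What happens in the step? Read the methyl case, `C[c:8]1[c:2](O)[c:5](N)[nH:7][c:9]1C>>C[C:8]1=[C:2](O)[C:5]2(N)[C:9]1(C)[NH:7]2`. C5 and C9 both flank N7 in a ring of five atoms, and the new bond C5-C9 forms across that ring. The product therefore holds a ring of three atoms, N7, C5 and C9, joined to a ring of four carbons. In the drawing, C2-C8 rises to a double bond.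

Where does the varied group sit relative to all this? C8 gets no new bond of its own. It is the direct neighbour of C9, one end of the forming bond, and it is one end of C2-C8 and C9-C8, two bonds whose order changes.

That leaves you with questions. What does the group on C8 do to the height of the barrier? Does it shift where the transition state lies on the path? Does it alter the forming bond, or the charges at its two ends? Where does the step end in each case?

Before any energy, fix the convention: barriers are counted from the minimum at the reactant end of the path; unless something else is named they are given in electronic energy, in the gas phase, at ωB97M-V/def2-TZVP//B3LYP-D3(BJ)/def2-SVP. Now the barrier: the calculation finds that going from the hydrogen member to the methyl member lowers the barrier in electronic energy above the minimum at the reactant end of the path at ωB97M-V/def2-TZVP//B3LYP-D3(BJ)/def2-SVP in the gas phase by 4.0 kcal/mol, from 95.9 kcal/mol to 91.9 kcal/mol.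

Turn to the transition states, and note that charges are IAO charges and bond orders are Wiberg bond orders in the IAO basis, at B3LYP-D3(BJ)/def2-SVP. On position along the path, the transition state is early in both members. What about the forming bond next to the varied carbon? In the optimised saddle points the two members are about the same in the C5-C9 distance, the charge on C5 and the charge on C9, all at the transition state.

And the end of the step? There the reaction energy in electronic energy between the minima at the two ends of the path at ωB97M-V/def2-TZVP//B3LYP-D3(BJ)/def2-SVP in the gas phase for the methyl member, 65.3 kcal/mol, is lower than that for the hydrogen member, 67.3 kcal/mol.

Finally, take the barriers at the level of the geometries themselves. The hydrogen case shows a barrier for the hydrogen member of 96.3 kcal/mol in electronic energy above the minimum at the reactant end of the path at B3LYP-D3(BJ)/def2-SVP in the gas phase. The methyl case has a barrier for the methyl member of 92.8 kcal/mol in electronic energy above the minimum at the reactant end of the path at B3LYP-D3(BJ)/def2-SVP in the gas phase.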